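`c1coc(C/[C:5](=[O+:8]/[O-:9])[CH2:3]c2ccco2)c1`

H3-O9 has to be made and H3-C3 has to be broken in this reaction: `c1coc(C/[C:5](=[O+:8]/[O-:9])[CH2:3]c2ccco2)c1>>c1coc(C/[C:5]([O:8][OH:9])=[CH:3]\c2ccco2)c1`. As drawn, from left to right, this step is a 1,4-shift of a hydrogen from the syn alkyl group of a carbonyl oxide to its end oxygen. The reactant is a carbonyl oxide. Its central carbon, C5, is double-bonded to O8, and O8 carries O9 through a single bond; as drawn, O8 bears the formal plus charge and O9 the formal minus charge, and the molecule is neutral overall. C5 has two carbon substituents, each a methylene group carrying a furan ring, joined at the ring carbon next to the ring oxygen. One of these methylene carbons is labelled C3, and it is the reacting one: C3 is bonded to C5, to its furan ring and to two hydrogens, of which H3 is the one taken. From C3 to O9 the chain runs through C5 and O8. Two further bonds change in the drawing: C3-C5 rises to a double bond and C5-O8 drops to a single bond. The product is a vinyl hydroperoxide with no formal charges: O9 now bears the former H3, C5 bears O8 and stands in a new carbon-carbon double bond, and C3 keeps one hydrogen and its furan ring. In this class one molecule passes through the saddle point; level, geometries and harmonic frequencies: B3LYP-D3(BJ)/def2-SVP, gas phase; both barriers count from the reactant at its lowest located minimum. No vibration is ever at rest; what all of them keep at absolute zero is the zero-point energy, and its change enters the barrier. This step's barrier is 13.8 kcal/mol in electronic energy and 11.2 kcal/mol with zero-point energy: a correction of -2.6 kcal/mol. Four in five of 52 counted steps of the class show a correction from -3.1 kcal/mol to -2.4 kcal/mol, median -2.7 kcal/mol; this step's correction lies inside that range. Taking 2.7 kcal/mol off the electronic barrier of each of these steps gave the one with zero-point energy to within 0.4 kcal/mol in at least four cases in five: the margin to keep. The rule's answer for this step is 11.1 kcal/mol, the calculated barrier 11.2 kcal/mol; they part by 0.1 kcal/mol: inside the margin.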